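Which groups sit on or next to the reacting atoms? The reaction as drawn is `c1cncc([C:5]2=[CH:4][C@@H:7]3O[C@H:9]2[CH:1]=[CH:3]3)c1>>o1[cH:9][cH:1][cH:3][cH:7]1.c1cncc([C:5]#[CH:4])c1`. C5 carries the one substituent of the bicycle, a pyridine ring, attached through a ring carbon that is separated from the ring nitrogen by one other ring carbon. C4, its partner across the double bond, carries a hydrogen. C1 and C3 form the second double bond of the bicycle, and each of them carries a hydrogen. C7 and C9 are the bridgeheads: each carries a hydrogen and the bridging oxygen. C9 stands next to the substituted C5, and C7 stands next to C4, which bears hydrogen alone.

What are the molecules on each side? The reactant `[CH:3]1=[CH:1][C@@H:9]2O[C@H:7]1[CH:4]=[C:5]2c1cccnc1` is bicyclic: the oxygen joins C7 and C9, and two carbon bridges of two atoms each join them as well, C4 and C5 on one side, C1 and C3 on the other. The products are furan, `c1ccoc1`, and the alkyne `C#Cc1cccnc1`. Furan is a five-membered ring of four carbons and one oxygen.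

The step drawn here, read from left to right, is a retro-Diels-Alder loss of an alkyne from a 7-oxanorbornadiene to a furan.

Which bonds break? Two do: C9-C5 and C7-C4. No new bond forms between atoms that were unbonded in the reactant. The two breaking bonds are all that joins C4 and C5 to the rest of the bicycle, so the step divides the reactant into two molecules.

What becomes of the bonds that stay? C4-C5 is drawn double in the reactant and triple in the alkyne. C9-C1 rises to a double bond. C3-C7 rises to a double bond. C1-C3 drops to a single bond. The furan ring is made up of C9, C1, C3, C7 and the oxygen, which stays bonded to C7 and to C9 on both sides of the arrow.

Where do the groups end up? The pyridine ring stays on C5, and C4 keeps its hydrogen, so the alkyne has one end bearing the ring and one end bearing hydrogen. The furan carries a hydrogen on each of its four carbons and no other substituent. The breaking bond C9-C5 ends at the carbon with the pyridine ring, and the breaking bond C7-C4 ends at the carbon with hydrogen.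

Counted from the minimum at the reactant end of the path, the energies are electronic, at B3LYP-D3(BJ)/def2-SVP in the gas phase; how far a bond has come is measured by the share made of its change in Wiberg bond order from end to end of the path. This step's barrier is 34.9 kcal/mol and its reaction energy +6.4 kcal/mol. The saddle point has C9-C5 at 2.39 Å (bond order 0.28) and C7-C4 at 1.93 Å (bond order 0.52).

The 90 steps of its class, computed alike, have a median of 60% for how far the two breaking bonds have come at the saddle point, and eight of ten lie between 59% and 62%; here it is 59% on the mean: this step lies at the lower edge of that span, within a point of its end. Cut in two at their median reaction energy, +11.2 kcal/mol, these steps stand so: the less uphill half has its saddle points at a median of 60%, the other half at 61%: within a point of each other: in this class the two halves do not part; this step is of the less uphill half. Beside two other classes computed alike, from the most downhill on, each with its median reaction energy and the median of how far the bonds have come at its saddle points: a 1,3-dipolar cycloaddition of a nitrile sulfide to an alkyne, 205 steps: -75.4 kcal/mol, 18%; a 4 pi electrocyclic ring closure of a pentadienyl cation, 43 steps: -19.5 kcal/mol, 29%; this step's class, 90 steps: +11.2 kcal/mol, 60%. Eight of ten or more of the steps of this step's class keep within 2 points of its median; allow for as much on a next step of the class.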